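`C1CC1[NH2+:4][BH3-:8].C1CC1[N:6]=[CH2:1]`

What sits on the reacting atoms, and what has to be known about them? In the amine borane, N4 bears a three-membered carbon ring, the hydrogen H4, a further hydrogen and the boron B8, and B8 bears H8 and two further hydrogens. As drawn, N4 carries a formal plus charge and B8 a formal minus charge. In the imine, N6 bears the same three-membered ring and a double bond to the methylene end C1. The step as drawn is `C1CC1[NH2+:4][BH3-:8].C1CC1[N:6]=[CH2:1]>>C1CC1[NH:4][BH2:8].C1CC1[NH:6][CH3:1]`.

As drawn, from left to right, this step is a transfer of two hydrogens from an amine borane to an imine.

Reading the drawing, H4-N6 and H8-C1 form, H4-N4 and B8-H8 break, and C1-N6 drops to a single bond. A barrier needs a saddle point. Where was it found? The saddle point and the minima on both sides were optimised at B3LYP-D3(BJ)/def2-SVP in the gas phase, and every other level here is a single point on those structures. Two questions stay open. What does each other level do to the barrier? And what becomes of the reaction energy?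

Unless something else is named, an energy here is an electronic energy at B3LYP-D3(BJ)/def2-SVP in the gas phase and a barrier is counted from the separated molecules.

Begin with the dispersion term on its own. At B3LYP-D3(BJ)/def2-SVP, in electronic energy, the D3(BJ) dispersion term lowers the barrier, counted from the separated molecules, by 6.6 kcal/mol. What does the other basis set do? In electronic energy in the gas phase, the change from B3LYP-D3(BJ)/def2-SVP to B3LYP-D3(BJ)/6-31G(d)//B3LYP-D3(BJ)/def2-SVP raises the barrier, counted from the separated molecules, by 2.7 kcal/mol. The next level has that same basis set and leaves out the dispersion term. In electronic energy in the gas phase, the change from B3LYP-D3(BJ)/def2-SVP to B3LYP/6-31G(d)//B3LYP-D3(BJ)/def2-SVP raises the barrier, counted from the separated molecules, by 9.4 kcal/mol. Two further functionals remain, one on each basis set. In electronic energy in the gas phase, the change from B3LYP-D3(BJ)/def2-SVP to M06-2X/6-31G(d)//B3LYP-D3(BJ)/def2-SVP raises the barrier, counted from the separated molecules, by 5.1 kcal/mol. The second stands on the basis set of the optimisation. In electronic energy in the gas phase, the change from B3LYP-D3(BJ)/def2-SVP to ωB97X-D/def2-SVP//B3LYP-D3(BJ)/def2-SVP raises the barrier, counted from the separated molecules, by 1.6 kcal/mol.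

A shift alone names no height, and a sceptic asks for the barriers themselves. The starting point is a 5.6 kcal/mol barrier at B3LYP-D3(BJ)/def2-SVP in the gas phase, in electronic energy, above the separated molecules. Taking the levels in the same order, the calculation next has a 12.2 kcal/mol barrier at B3LYP/def2-SVP//B3LYP-D3(BJ)/def2-SVP in the gas phase, in electronic energy, above the separated molecules. Then comes an 8.3 kcal/mol barrier at B3LYP-D3(BJ)/6-31G(d)//B3LYP-D3(BJ)/def2-SVP in the gas phase, in electronic energy, above the separated molecules. After that stands a 15.0 kcal/mol barrier at B3LYP/6-31G(d)//B3LYP-D3(BJ)/def2-SVP in the gas phase, in electronic energy, above the separated molecules. The fifth entry is a 10.7 kcal/mol barrier at M06-2X/6-31G(d)//B3LYP-D3(BJ)/def2-SVP in the gas phase, in electronic energy, above the separated molecules. The series closes with a 7.2 kcal/mol barrier at ωB97X-D/def2-SVP//B3LYP-D3(BJ)/def2-SVP in the gas phase, in electronic energy, above the separated molecules.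

What sign does the reaction energy carry, level by level? The series of computed values opens with a -29.4 kcal/mol reaction energy at B3LYP-D3(BJ)/def2-SVP in the gas phase, in electronic energy, between the separate, relaxed molecules of the two sides and a -30.1 kcal/mol reaction energy at B3LYP/def2-SVP//B3LYP-D3(BJ)/def2-SVP in the gas phase, in electronic energy, between the separate, relaxed molecules of the two sides. It goes on with a -27.9 kcal/mol reaction energy at B3LYP-D3(BJ)/6-31G(d)//B3LYP-D3(BJ)/def2-SVP in the gas phase, in electronic energy, between the separate, relaxed molecules of the two sides and a -28.7 kcal/mol reaction energy at B3LYP/6-31G(d)//B3LYP-D3(BJ)/def2-SVP in the gas phase, in electronic energy, between the separate, relaxed molecules of the two sides. It ends with a -29.5 kcal/mol reaction energy at M06-2X/6-31G(d)//B3LYP-D3(BJ)/def2-SVP in the gas phase, in electronic energy, between the separate, relaxed molecules of the two sides and a -32.0 kcal/mol reaction energy at ωB97X-D/def2-SVP//B3LYP-D3(BJ)/def2-SVP in the gas phase, in electronic energy, between the separate, relaxed molecules of the two sides.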